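Pentafluorophenyl member: `C[N@+:7](c1c(F)c(F)c(F)c(F)c1F)([CH2:2][C:6]#[CH:3])[O-:9]>>C[N:7](c1c(F)c(F)c(F)c(F)c1F)[O:9][CH:3]=[C:6]=[CH2:2]`. Phenyl member: `C[N@@+:7](c1ccccc1)([CH2:2][C:6]#[CH:3])[O-:9]>>C[N:7](c1ccccc1)[O:9][CH:3]=[C:6]=[CH2:2]`. As drawn, from left to right, either reaction is a [2,3] shift of propargylamine N-oxides to O-allenyl hydroxylamines.

One change in constitution separates the two structures: the aryl group on N7 is a pentafluorophenyl ring in the pentafluorophenyl member and a plain phenyl ring in the phenyl member. In the pentafluorophenyl member, the five ring carbons that do not carry N7 each bear fluorine; in the phenyl member, those carbons each bear hydrogen. Everything else in the two drawings is shared, except that the reactants are drawn with opposite configurations at N7, which has no bearing on the barriers.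

Each reactant is a tertiary amine oxide. N7 carries a formal plus charge and four substituents: a methyl group, the aryl ring, O9 with a formal minus charge, and a propargyl chain. That chain runs from the methylene carbon C2 to C6, which is triple-bonded to the terminal carbon C3, and C3 bears one hydrogen.

C3-O9 forms, joining the oxide oxygen to the terminal alkyne carbon, and C2-N7 breaks, cutting the chain from nitrogen. In the same step C6-C2 rises to a double bond, and C3-C6, triple in the reactant, is drawn double in the product.

The changed group is bonded directly to N7, an atom that loses a bond. No bond of the ring forms or breaks.

Each product is a neutral molecule: N7 keeps its methyl group, aryl ring and O9, O9 is single-bonded to C3, and C3, C6 and C2 make up an allene with a methylene end at C2.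

No structure is optimised anew in the solvent model: the geometries are the gas-phase ones; the zero of both barriers is the reactant at its lowest located minimum; the numbers compared are electronic energies at B3LYP-D3(BJ)/def2-SVP; two barriers that lie 1.0 kcal/mol or less apart count as too close to call. The pentafluorophenyl member's barrier stands at 11.6 kcal/mol and the phenyl member's at 12.6 kcal/mol in the gas phase, a gap of 1.0 kcal/mol: too close to call. The pentafluorophenyl member comes to a barrier of 13.6 kcal/mol in a conductor-like polarizable continuum model of acetonitrile, the phenyl member to one of 14.7 kcal/mol; between the two lies a gap of 1.1 kcal/mol, the pentafluorophenyl member being the lower. From the gas phase to the conductor-like model of acetonitrile the pentafluorophenyl member's barrier moves by +2.0 kcal/mol and the phenyl member's by +2.1 kcal/mol; the gap between the two, counted as the phenyl member's barrier less the pentafluorophenyl member's, changes from +1.0 kcal/mol to +1.1 kcal/mol, by 0.1 kcal/mol. Among 46 counted pairs that 36 reactions of the class form, the sizes of the moves have these medians: 2.7 kcal/mol for a barrier, 0.4 kcal/mol for a gap; for eight of ten gaps the move is 0.7 kcal/mol or less; taken over the 18 pairs whose gap is called in the gas phase: the same order in the conductor-like model of acetonitrile in 14, the other order in none, too close to call in 4; the class's count takes in this pair too. If a further pair of this class is in question, the gap in the gas phase carries over to the conductor-like model of acetonitrile as it is, within 0.7 kcal/mol in eight cases of ten; a barrier by itself moves by 2.7 kcal/mol in the median, at least twice as far as a gap (0.4 kcal/mol); these numbers leave aside how near the continuum model comes to the truth. This pair's own move of the gap, 0.1 kcal/mol, lies within the 0.7 kcal/mol that covers eight cases of ten; and an order that cannot be called in the gas phase is called in the conductor-like model of acetonitrile: the lower barrier is the pentafluorophenyl member's.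

How often such an estimate holds was counted on some computed cases of the class; for further cases it may hold less often.

On the same geometries the more reliable ωB97M-V/def2-TZVP gives gas-phase barriers of 20.9 kcal/mol for the pentafluorophenyl member and 22.6 kcal/mol for the phenyl member.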